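Bonds to account for in `C=CC[N:9]=[N+:6]=[N-:3].COC[C:2]#[CH:1]>>C=CC[n:9]1[n:6][n:3][cH:1][c:2]1COC`: N9-C2 forms and N3-C1 forms. Nothing gets cut outright: N9-N6, N6-N3 and C2-C1 stay connected and end up as bonds of the new ring. Reading round that ring as drawn: N9, N6, N3, C1, C2, five atoms, closed by the two new bonds. N9 carries the carbon chain with the terminal double bond, drawn unchanged on both sides. C2 carries the methoxymethyl arm, and C1 keeps its hydrogen. N9 and C2 are neighbours in the product, so the two substituents land on adjacent ring atoms.

As drawn, from left to right, this step is a 1,3-dipolar cycloaddition of an azide to an alkyne.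

The saddle point and the minima on both sides were optimised at B3LYP-D3(BJ)/def2-SVP, and at the saddle point the reacting atoms form a ring of five atoms. Every other level in these notes is a single point on those geometries. Open questions for me: how high is the barrier at the geometry's own level, what is the reaction energy, and how far do those numbers differ at PBE0-D3(BJ)/def2-SVP and at PBE0-D3(BJ)/def2-TZVP?

Unless something else is named, barriers are counted from the separated molecules and given in electronic energy, in the gas phase, at B3LYP-D3(BJ)/def2-SVP. In the calculation, reaching the saddle point takes a barrier of 9.3 kcal/mol at B3LYP-D3(BJ)/def2-SVP in the gas phase, in electronic energy, above the separated molecules. Carrying on to the product, the computed figure is a reaction energy of -79.0 kcal/mol at B3LYP-D3(BJ)/def2-SVP in the gas phase, in electronic energy, between the separate, relaxed molecules of the two sides.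

Now swap the functional and keep the basis set: what comes out? On those geometries the answer is a barrier of 9.0 kcal/mol at PBE0-D3(BJ)/def2-SVP//B3LYP-D3(BJ)/def2-SVP in the gas phase, in electronic energy, above the separated molecules. For the whole step there is a reaction energy of -88.4 kcal/mol at PBE0-D3(BJ)/def2-SVP//B3LYP-D3(BJ)/def2-SVP in the gas phase, in electronic energy, between the separate, relaxed molecules of the two sides. Set against B3LYP-D3(BJ)/def2-SVP, PBE0-D3(BJ)/def2-SVP//B3LYP-D3(BJ)/def2-SVP moves the barrier, counted from the separated molecules, by 0.3 kcal/mol: the two values count as about the same; both barriers are in electronic energy in the gas phase.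

Next, keep that functional and change the basis set: what then? On the same geometries the answer now is a barrier of 14.1 kcal/mol at PBE0-D3(BJ)/def2-TZVP//B3LYP-D3(BJ)/def2-SVP in the gas phase, in electronic energy, above the separated molecules. For the whole step there is a reaction energy of -80.8 kcal/mol at PBE0-D3(BJ)/def2-TZVP//B3LYP-D3(BJ)/def2-SVP in the gas phase, in electronic energy, between the separate, relaxed molecules of the two sides. Set against B3LYP-D3(BJ)/def2-SVP, PBE0-D3(BJ)/def2-TZVP//B3LYP-D3(BJ)/def2-SVP raises the barrier, counted from the separated molecules, by 4.8 kcal/mol; both barriers are in electronic energy in the gas phase. Outside that comparison, ωB97M-V/def2-TZVP, which benchmarks usually find more accurate, gives this step a barrier of 16.3 kcal/mol and a reaction energy of -77.9 kcal/mol on the same geometries.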